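We put the step on the board: `OC(c1c(O)c(OC(=O)NCC[C@]2(C)C(=O)C=C[C@]34C[C@@H]5[C@](C)(C3)O[C@H]([C@@H]24)C5)c(OC[CH:6]=[CH2:4])[c:9]c1)=O>>c1(c(OC(=O)NCC[C@]2([C@H]3[C@]4(C[C@H]5C[C@@H]3O[C@]5(C4)C)C=CC2=O)C)c2OC[C@@H:6]([c:9]2cc1C(=O)O)[CH2:4])O`. C9 is a ring carbon that bears no hydrogen, and it is the radical centre. One neighbour of C9 carries a hydrogen, and the other carries the allyloxy oxygen. From that oxygen a methylene group runs to C6, which is double-bonded to the terminal methylene carbon C4. Further round the ring we meet the carboxylic acid group, the hydroxyl group and the carbamate oxygen, and the carbamate chain leads off to the polycyclic ketone. The C6-C9 bond forms, and C4-C6 drops to a single bond. The drawing shows a closure of a five-membered ring by an aryl radical at an allyl group.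

The forecaster reasoned that an aryl radical would be highly reactive and would make a strong new bond. It expected a strong driving force, and it inferred a low barrier and an early transition state. The forecaster thought the short tether would carry some cost, and it reasoned that this cost would keep the barrier from vanishing. It expected a further free-energy cost from freezing rotations in the tether. The forecaster judged the distant groups to be near spectators. It reasoned that an early transition state would leave the forming bond long, and it expected slight tightening from the small ring.

We begin the measurements with C4-C6 measuring 1.32 Å at the reactant end. Now the transition state, where we find C6-C9 at 2.34 Å in the transition structure and a C4-C6 distance of 1.34 Å in the transition structure. The guess of 2.35 Å for C6-C9 ended up 0.01 Å too long. Next on the board stand a C6-C9 distance of 1.52 Å at the end of the path and a C4-C6 distance of 1.48 Å at the product end.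

How high is the climb? For the energies, the measure is gas-phase free energy (low modes treated after Grimme, 1 atm and 298 K), from the minimum on the reactant side. A neural network potential named OrbMol v2 provided structures and energies. The calculation returns a barrier of 2.8 kcal/mol. The blind guess of 6.0 kcal/mol for the barrier ended up 3.2 kcal/mol too high. And the balance of the step? We read a reaction energy of -34.4 kcal/mol, between the two end minima. The path started from one initial conformer. The potential was trained to match ωB97M-V/def2-TZVPD.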